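Six reacting atoms make up the ring at the saddle point, and before anything can be said of it the reaction must stand in front of us: `CS(=O)(=O)[C:8]([CH:5]=[CH2:2])=[CH2:4].COC(=O)OC[CH:1]=[O:3]>>COC(=O)OC[C@H:1]1[CH2:4][C:8](S(C)(=O)=O)=[CH:5][CH2:2][O:3]1`. Which atoms are these? Going round, they are C4, C8, C5, C2, O3 and C1; C8 carries the methylsulfonyl group, and C1 carries the carbonate side chain. What has to change? C4-C1 forms and C2-O3 forms. C1-O3 drops to a single bond, as do C4-C8 and C5-C2, while C8-C5 rises to a double bond. The step drawn here, read from left to right, is a hetero-Diels-Alder reaction of a diene with a heterodienophile. The transition state is endo.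

Where do the structures come from? The saddle point and the minima on both sides were optimised at B3LYP-D3(BJ)/def2-SVP, and each further level is a single point on those geometries. A sceptic has questions to put here. How high is the barrier at each level? How far does each number lie from that of the geometry's own level? And what does each level give for the reaction energy?

What follows is electronic energy at B3LYP-D3(BJ)/def2-SVP in the gas phase, with each barrier counted from the separated molecules, wherever nothing else is named. The calculation gives a barrier of 13.2 kcal/mol at B3LYP-D3(BJ)/def2-SVP in the gas phase, in electronic energy, above the separated molecules, and beside it a -36.4 kcal/mol reaction energy at B3LYP-D3(BJ)/def2-SVP in the gas phase, in electronic energy, between the separate, relaxed molecules of the two sides.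

What happens when the basis set is kept and another functional is used? The step then carries a barrier of 12.2 kcal/mol at PBE0-D3(BJ)/def2-SVP//B3LYP-D3(BJ)/def2-SVP in the gas phase, in electronic energy, above the separated molecules, and with it a -44.2 kcal/mol reaction energy at PBE0-D3(BJ)/def2-SVP//B3LYP-D3(BJ)/def2-SVP in the gas phase, in electronic energy, between the separate, relaxed molecules of the two sides.

Now keep the functional of the geometry and exchange the basis set. That single point yields a barrier of 18.5 kcal/mol at B3LYP-D3(BJ)/def2-TZVP//B3LYP-D3(BJ)/def2-SVP in the gas phase, in electronic energy, above the separated molecules and a -26.8 kcal/mol reaction energy at B3LYP-D3(BJ)/def2-TZVP//B3LYP-D3(BJ)/def2-SVP in the gas phase, in electronic energy, between the separate, relaxed molecules of the two sides. Going from B3LYP-D3(BJ)/def2-SVP to B3LYP-D3(BJ)/def2-TZVP//B3LYP-D3(BJ)/def2-SVP, in electronic energy in the gas phase, raises the barrier, counted from the separated molecules, by 5.3 kcal/mol.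

Two further functionals remain, each with the basis set just used. The step now has a barrier of 21.4 kcal/mol at M06-2X/def2-TZVP//B3LYP-D3(BJ)/def2-SVP in the gas phase, in electronic energy, above the separated molecules and a -33.7 kcal/mol reaction energy at M06-2X/def2-TZVP//B3LYP-D3(BJ)/def2-SVP in the gas phase, in electronic energy, between the separate, relaxed molecules of the two sides. Going from B3LYP-D3(BJ)/def2-SVP to M06-2X/def2-TZVP//B3LYP-D3(BJ)/def2-SVP, in electronic energy in the gas phase, raises the barrier, counted from the separated molecules, by 8.2 kcal/mol.

And the final level? Here the step has a barrier of 21.2 kcal/mol at ωB97M-V/def2-TZVP//B3LYP-D3(BJ)/def2-SVP in the gas phase, in electronic energy, above the separated molecules and a -33.7 kcal/mol reaction energy at ωB97M-V/def2-TZVP//B3LYP-D3(BJ)/def2-SVP in the gas phase, in electronic energy, between the separate, relaxed molecules of the two sides. Going from B3LYP-D3(BJ)/def2-SVP to ωB97M-V/def2-TZVP//B3LYP-D3(BJ)/def2-SVP, in electronic energy in the gas phase, raises the barrier, counted from the separated molecules, by 8.0 kcal/mol.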